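Start with what the drawing settles before any energy is asked for. The acetyl member is `Br[C:5]#[N+:3][O-:1].CC(=O)[C:2](C)=[CH2:6]>>CC(=O)[C@@:2]1(C)[O:1][N:3]=[C:5](Br)[CH2:6]1`. The dipole is `[O-:1][N+:3]#[C:5]Br`, with bromine on C5, and the alkene is `[CH2:6]=[C:2](C)C(C)=O`. C2 carries a methyl group and the acetyl group, while C6 is a methylene end. The second member is the same reaction with `[CH2:6]=[C:2](C)C(=O)N(C)C`: the dimethylcarbamoyl group replaces the acetyl group on C2, and nothing else differs. C5-C6 forms and O1-C2 forms, so a ring of five atoms closes. The varied group thus sits on C2, an atom of the new ring that takes up a bond to O1.

What should that swap do? The forecaster reasoned that the bromine would leave the dipole electron-poor, with much of its stabilisation coming from the empty orbital of the alkene. It argued that a carbonyl group should lower that orbital. It reasoned that the amide nitrogen would donate its lone pair into the carbonyl and blunt the pull on the alkene. The acetyl group was expected to activate C6 more strongly. The forecaster pictured a second effect: the two methyls on nitrogen would come near the incoming O1 and the methyl on C2. It expected the amide either to twist out of conjugation or to accept a penalty. The forecaster concluded that the acetyl member would have the lower barrier, and it judged how wide the gap would be.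

Energies now enter, and a convention comes with them: unless something else is named, an energy here is an electronic energy at ωB97M-V/def2-TZVP on geometries from B3LYP-D3(BJ)/def2-SVP in the gas phase and a barrier is counted from the separated molecules. The blind forecast that the acetyl member would have the lower barrier holds: the barrier in electronic energy above the separated molecules at ωB97M-V/def2-TZVP//B3LYP-D3(BJ)/def2-SVP in the gas phase for the acetyl member, 8.0 kcal/mol, is lower than that for the dimethylcarbamoyl member, 10.4 kcal/mol. On the width of the gap, the blind forecast of 1.5 kcal/mol for the gap by which the acetyl member would lie below the other, both barriers taken in electronic energy above the separated molecules at ωB97M-V/def2-TZVP//B3LYP-D3(BJ)/def2-SVP in the gas phase, came out 0.9 kcal/mol too small, which counts as a hit. What does the swap on C2 amount to, counted from one member to the other? In the calculation, the barrier in electronic energy above the separated molecules at ωB97M-V/def2-TZVP//B3LYP-D3(BJ)/def2-SVP in the gas phase of the dimethylcarbamoyl member lies 2.4 kcal/mol above that of the acetyl member.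

A gap between barriers leaves open what happens at the reacting atoms, and a convention is needed to ask: by bond order is meant the Wiberg bond order in the IAO basis, by charge the IAO charge, at B3LYP-D3(BJ)/def2-SVP. Where on the path does each saddle point sit? In the calculation, the transition state is early in both members. Does the swap touch O1-C2, the bond at the carbon that carries the group, and does it touch C5-C6? And what of the charges on the ring atoms? The two members are about the same in the share of its change in bond order that C5-C6 has made, the share of its change in bond order that O1-C2 has made, the charge on C5, the charge on O1, the charge on C6 and the charge on C2, all at the transition state.

Where does the step end? Computed for the finished ring, the reaction energy in electronic energy between the separate, relaxed molecules of the two sides at ωB97M-V/def2-TZVP//B3LYP-D3(BJ)/def2-SVP in the gas phase for the acetyl member, -58.8 kcal/mol, and that for the dimethylcarbamoyl member, -59.7 kcal/mol, are about the same. One check remains: how do the two members stand in the energies of the geometry optimisation itself? Here the barrier in electronic energy above the separated molecules at B3LYP-D3(BJ)/def2-SVP in the gas phase for the dimethylcarbamoyl member, 5.2 kcal/mol, is higher than that for the acetyl member, 2.7 kcal/mol.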